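How high is the barrier for this step on rhodium? Your answer begins at the drawing.

`[RhH:1]<-1(<-[P](C)(C)C)(<-[CH2:3]=[CH:4]1[C@H](c1cc(ccc1)OC)CC(c1ccc(cc1)O)=O)(<-[C-]#[O+])<-[C-]#[O+]>>[Rh:1]([C@H:4]([C@@H](CC(=O)c1ccc(O)cc1)c1cc(OC)ccc1)[CH3:3])(<-[C-]#[O+])(<-[P](C)(C)C)<-[C-]#[O+]`

What sits on the metal? At the start Rh1 holds trimethylphosphine and two carbon monoxide ligands. Beside them you find H1 and the alkene C3-C4, and C4 carries a chain with a methoxyphenyl ring and a ketone bearing a hydroxyphenyl ring. What kind of step is this? What happens here is a hydride shift from rhodium to the end carbon of a bound alkene. As drawn, C3-H1 forms, and Rh1-H1 and Rh1-C3 break. Both geometries and energies were produced by the neural network potential OrbMol v2.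

The forecaster worked from a note on the starting form, the drawing and the kind of step, with no number in view. It reasoned that the alkene had to turn toward the hydrogen first, giving up some back-donation from the metal, and that the shift itself went easily on an electron-rich metal with a strong phosphine donor, while it mistakenly thought that the carbonyl ligands held the alkene well, when in fact they compete with the alkene for the metal's back-donation. It judged that placing the metal on the substituted carbon, beside the aryl-bearing carbon, would add crowding at the saddle point and weaken the new metal-carbon bond. It pictured the product as a roughly square alkyl with an open site, perhaps eased by a weak contact with a carbon-hydrogen bond, the ring or the carbonyl. The new bonds favoured the product, it thought, but lost coordination and strain trimmed the gain, leaving a mild downhill step. It placed the saddle point early for the hydrogen, with the metal-hydrogen bond hardly stretched and the hydrogen still held near the metal.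

OrbMol v2 was fitted to ωB97M-V/def2-TZVPD, and a small network trained at that level on similar steps corrected the electronic energies. One arrangement of the ligands was computed. Zero-point energy is not part of the electronic energies, while a hydrogen moves in this step. How much does the climb cost you? Barriers start from the first minimum, in gas-phase electronic energy. The path crosses a saddle point 16.3 kcal/mol above the start. One initial conformer stands behind the barrier. On the barrier the forecaster named 13.0 kcal/mol, which is 3.3 kcal/mol too low. At the start the alkene lies across the line from Rh1 to H1, so its turn is part of the climb.

And the far side? The end lies 5.9 kcal/mol below the start, and the guess of -5.0 kcal/mol for the end minus the start came out 0.9 kcal/mol too high.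

What do the bonds do along the way? Rh1-H1 is 1.57 Å in the first minimum and 1.62 Å at the saddle, and the guess of 1.63 Å for Rh1-H1 at the saddle was 0.01 Å too long. C3-H1 moves from 1.62 Å in the transition state to 1.09 Å in the second minimum, and on C3-H1 in the transition structure the forecaster said 1.72 Å, which is 0.10 Å too long. Rh1-C3 stands at 2.23 Å at the saddle point, and Rh1-C4 is 2.13 Å at the transition state. C4-C3 goes from 1.39 Å through 1.43 Å in the transition structure to 1.53 Å. At the saddle point the angle C4-Rh1-H1 comes to 76°, and the angle Rh1-H1-C3 measures 87° in the transition state.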